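`FC(F)(F)[C:9]#[N+:5][O-:6].O=C1C=C(Br)C(=O)[CH:3]=[CH:1]1`

Student: When a paper quotes a barrier for this cycloaddition, how does the number depend on the level it was taken at?

Tutor: Begin with the bonds. Two new bonds are needed: C9-C1 forms and O6-C3 forms. Nothing is broken outright. As drawn, C9-N5 drops to a double bond and C1-C3 drops to a single bond. The first molecule is `FC(F)(F)[C:9]#[N+:5][O-:6]`, a chain in which C9 carries the trifluoromethyl group, N5 bears the positive formal charge and O6 the negative one. The other molecule is `O=C1C=C(Br)C(=O)[CH:3]=[CH:1]1`, a six-membered ring with two carbonyl groups and two ring double bonds. One of these double bonds carries the bromine; C1-C3 is the one whose two carbons each carry a hydrogen. Joining the ends of the chain to C1 and C3 gives `O=C1C=C(Br)C(=O)[C@@H:3]2[O:6][N:5]=[C:9](C(F)(F)F)[C@H:1]12`, where a new five-membered ring shares C1 and C3 with the old ring. At the saddle point the reacting atoms C9, N5, O6, C3 and C1 form a ring of five atoms.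

Before any energy, the convention: the level is B3LYP-D3(BJ)/def2-SVP in the gas phase and the energies are given in electronic energy, unless something else is named; a barrier is counted from the separated molecules. The saddle point and the minima on both sides were optimised there, and each of the other levels is a single point on those structures.

That leaves open questions. How high is the barrier at the geometry's own level? What does the dispersion term contribute to it? What does going to each other level do to it?

I take the shifts ahead of the barriers. On the dispersion term, at B3LYP-D3(BJ)/def2-SVP, in electronic energy, the D3(BJ) dispersion term lowers the barrier, counted from the separated molecules, by 8.0 kcal/mol. With that term left out and another basis set, going from B3LYP-D3(BJ)/def2-SVP to B3LYP/6-31G(d)//B3LYP-D3(BJ)/def2-SVP, in electronic energy in the gas phase, raises the barrier, counted from the separated molecules, by 6.6 kcal/mol. Next come the two levels with the triple-zeta basis set. For one of them, going from B3LYP-D3(BJ)/def2-SVP to ωB97X-D/def2-TZVP//B3LYP-D3(BJ)/def2-SVP, in electronic energy in the gas phase, raises the barrier, counted from the separated molecules, by 7.6 kcal/mol. For the other, going from B3LYP-D3(BJ)/def2-SVP to ωB97M-V/def2-TZVP//B3LYP-D3(BJ)/def2-SVP, in electronic energy in the gas phase, raises the barrier, counted from the separated molecules, by 5.1 kcal/mol.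

Now the barriers themselves. The geometry's own level has a 5.3 kcal/mol barrier in electronic energy above the separated molecules at B3LYP-D3(BJ)/def2-SVP in the gas phase. Leaving out the dispersion term gives a 13.3 kcal/mol barrier in electronic energy above the separated molecules at B3LYP/def2-SVP//B3LYP-D3(BJ)/def2-SVP in the gas phase. The single point that comes next yields an 11.9 kcal/mol barrier in electronic energy above the separated molecules at B3LYP/6-31G(d)//B3LYP-D3(BJ)/def2-SVP in the gas phase. Then there is a 12.9 kcal/mol barrier in electronic energy above the separated molecules at ωB97X-D/def2-TZVP//B3LYP-D3(BJ)/def2-SVP in the gas phase. The remaining single point comes out as a 10.4 kcal/mol barrier in electronic energy above the separated molecules at ωB97M-V/def2-TZVP//B3LYP-D3(BJ)/def2-SVP in the gas phase.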